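Notes for later. Reading the groups straight off the drawing: `C[c:7]1[n:9][cH:1][cH:3][n:5][n:4]1.CO/[CH:8]=[CH:2]/C=O>>CO[C@H:8]1[C@H:3]2[CH:1]=[N:9][C@:7](C)([N:4]=[N:5]2)[C@@H:2]1C=O`. The left side has two molecules. One is a six-membered ring of three carbons and three nitrogens, with a methyl group on C7 and a hydrogen on C3. The other is an open-chain alkene whose double bond joins C2 and C8, with a methoxy group on C8 and an aldehyde group on C2; each of these two carbons also carries a hydrogen. The right side has one molecule, a bicyclic cage.

As drawn, from left to right, this step is a Diels-Alder reaction of an azine with an alkene or allene.

Two bonds are new on the product side. C7-C2 joins the methyl-bearing ring carbon to the aldehyde-bearing alkene carbon. C3-C8 joins the ring carbon with the hydrogen to the methoxy-bearing alkene carbon. As drawn, no bond between two atoms is gone outright. C2-C8 drops to a single bond. In the old ring, N4-N5 rises to a double bond, and so does N9-C1. C7-N4, N5-C3, C7-N9 and C1-C3 each drop to a single bond. C7 and C3 are now the bridgeheads of the cage, linked by three bridges of two atoms each: the two nitrogens N4 and N5, the pair C1 and N9, and the pair C2 and C8. C2, C3, C7 and C8 are all drawn as stereocentres in the product.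

Geometries, harmonic frequencies and energies are all computed at B3LYP-D3(BJ)/def2-SVP in the gas phase; throughout this class two molecules become one; each reaction energy is the difference between the separate, relaxed molecules of the two sides: what the product side has, less what the reactant side has; each species counts as an ideal gas at 1 atm, 298.15 K. This step's reaction energy is -1.5 kcal/mol in electronic energy and 15.6 kcal/mol in free energy: a correction of +17.1 kcal/mol. +15.2 kcal/mol is the entropy term by itself: two freely moving molecules have become one, which trades translation and rotation for vibration; beside the entropy term stands +1.9 kcal/mol of zero-point energy and thermal enthalpy. Whatever the class, over 22,021 computed steps in which two molecules become one, the largest with 28 non-hydrogen atoms, the corrections have their median at +18.1 kcal/mol; +16.1 kcal/mol to +19.7 kcal/mol holds four in five; without a class to go by, the estimate is the electronic reaction energy plus 18.1 kcal/mol, give or take 2.0 kcal/mol. The margin is too narrow for some kinds of joining, though, whose correction is only about 15 kcal/mol. In this one class 586 steps are counted: median correction +18.7 kcal/mol, four fifths of them between +17.4 kcal/mol and +20.2 kcal/mol; this step lies under that range. To estimate the reaction energy in free energy of a further step of this class, add 18.7 kcal/mol to its electronic reaction energy and allow 1.5 kcal/mol (how far that range reaches from its median); both margins are on the correction between the two kinds of energy, neither on the level's own error. On this step, by the count of molecules alone, -1.5 kcal/mol plus 18.1 kcal/mol gives 16.6 kcal/mol, 1.0 kcal/mol from the computed 15.6 kcal/mol: inside the count's margin of 2.0 kcal/mol. The class's rule yields -1.5 kcal/mol plus 18.7 kcal/mol, that is 17.2 kcal/mol, and leaves 1.6 kcal/mol to the computed 15.6 kcal/mol: outside the class's margin of 1.5 kcal/mol; the nearer estimate is the coarser one. This step's electronic reaction energy is better taken from ωB97M-V/def2-TZVP, which on the same geometries gives -7.3 kcal/mol.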